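Take the step `C[SiH:8](C)[O:2]/[CH:9]=[CH:3]\[CH:7]=[N:1]\c1cc(F)cc(F)c1>>C[SiH:8](C)[N:1](c1cc(F)cc(F)c1)/[CH:7]=[CH:3]\[CH:9]=[O:2]` and ask which bonds have to be made and which have to be broken: N1-Si8 has to form, and O2-Si8 has to break. The step drawn here, read from left to right, is a 1,5-shift of a silyl group from oxygen to nitrogen.

What are you looking at on the left? It is an open chain of five atoms, O2, C9, C3, C7 and N1, with silicon on the oxygen end and a phenyl ring on the nitrogen end. O2 is singly bonded to Si8 and to C9, and C9 is doubly bonded to C3, which gives you a silyl enol ether. C3 is singly bonded to C7, and C7 is doubly bonded to N1, which gives you an imine. What does Si8 carry apart from the atom it is bonded to? Two methyl groups and one hydrogen. And the phenyl ring on N1? It has two fluorine atoms, each meta to the ring carbon bonded to N1.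

Now the right side. Here Si8 is bonded to N1, and N1 has three neighbours: Si8, C7 and the ring carbon. That makes the nitrogen end a silylated enamine. O2 has one neighbour left, C9, and C9 keeps its hydrogen, which gives you an aldehyde at the other end.

What happens in the chain between these two ends? C9-O2 rises to a double bond and C3-C9 drops to a single bond. C7-C3 rises to a double bond and N1-C7 drops to a single bond.

One set of geometries, optimised at B3LYP-D3(BJ)/def2-SVP, serves both levels; all energies are electronic energies in the gas phase; a reaction energy is the difference between the reactant and the product, each at its lowest located minimum. From M06-2X/def2-TZVP to ωB97M-V/def2-TZVP this step's reaction energy goes from 5.1 kcal/mol to 2.8 kcal/mol: a shift of -2.3 kcal/mol. For this class (66 counted steps), the shift has its median at -1.4 kcal/mol; -2.1 kcal/mol to -0.7 kcal/mol holds eight of ten; among those counted, this step lies under that span. Given a further step of the class, its reaction energy at M06-2X/def2-TZVP less 1.4 kcal/mol stands for the one at ωB97M-V/def2-TZVP, with a margin of 0.7 kcal/mol, as far as that span reaches from the median; it is the shift's spread that the margin measures: how near either level comes to the true value is another matter. This step by the rule: 5.1 kcal/mol less 1.4 kcal/mol comes to 3.7 kcal/mol; the value computed at ωB97M-V/def2-TZVP is 2.8 kcal/mol; the two values lie 0.9 kcal/mol apart, outside the margin.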